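`C[CH2:7][OH:9].C/[N:4]=[CH:5]/c1ccncc1`

The bonds to be made and broken, H7-C5, H9-N4, H7-C7 and O9-H9, carry their heavy-atom labels in `C[CH2:7][OH:9].C/[N:4]=[CH:5]/c1ccncc1>>C[CH:7]=[O:9].C[NH:4][CH2:5]c1ccncc1`; each hydrogen is named after the atom it starts on. As drawn, from left to right, this step is an uncatalysed transfer of two hydrogens from an alcohol to an imine.

The alcohol is ethanol, `C[CH2:7][OH:9]`. Its C7 carries a methyl group, O9 and two hydrogens, one of them H7, and O9 carries H9. The imine, `C/[N:4]=[CH:5]/c1ccncc1`, has a double bond between N4 and C5. A methyl group sits on N4; C5 carries one hydrogen and a pyridine ring, joined through the ring carbon opposite the ring nitrogen. On the product side stand acetaldehyde, `C[CH:7]=[O:9]`, and the amine `C[NH:4][CH2:5]c1ccncc1`. H7 leaves C7 and passes to C5: H7-C7 is lost and H7-C5 is a new bond. H9 leaves O9 and passes to N4: O9-H9 breaks and H9-N4 forms. C7-O9 rises to a double bond, and in acetaldehyde C7 bears one hydrogen and the methyl group. C5-N4 drops to a single bond. In the amine, N4 bears the former H9, a methyl group and C5, and C5 bears two hydrogens, the former H7 among them, and the pyridine ring.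

All energies are electronic energies in the gas phase; both levels are run on one set of geometries, from B3LYP-D3(BJ)/def2-SVP; a reaction energy is the difference between the separate, relaxed molecules of the two sides. At B3LYP-D3(BJ)/def2-SVP this step's reaction energy is -3.8 kcal/mol; at B3LYP-D3(BJ)/def2-TZVP it is -2.3 kcal/mol: the reaction energy shifts by +1.5 kcal/mol. Within the class, over 168 counted steps, shifts run from +1.2 kcal/mol to +3.2 kcal/mol in eight cases of ten, with a median of +2.1 kcal/mol; this step is among those counted and lies inside that span. For a further step of this class, the class's rule gives its reaction energy at B3LYP-D3(BJ)/def2-TZVP as the one at B3LYP-D3(BJ)/def2-SVP plus 2.1 kcal/mol; the margin is 1.1 kcal/mol, as far as that span reaches from the median; the margin is on the shift between the two levels alone, not on how accurate either level is. Applied to this step, the rule turns -3.8 kcal/mol into -1.7 kcal/mol (plus 2.1 kcal/mol); the value computed at B3LYP-D3(BJ)/def2-TZVP is -2.3 kcal/mol, a gap of 0.6 kcal/mol, inside the margin.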